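You start with the bonds: in `C[CH:2]=[N+:7]=[N-:6].CN(C)[C:3]#[C:1]C>>CN(C)[C:3]1=[C:1](C)[C@@H:2](C)[N:7]=[N:6]1` the two to make are C2-C1 and N6-C3. The step drawn here, read from left to right, is a 1,3-dipolar cycloaddition of a diazo compound to an alkyne. What is the first partner? `C[CH:2]=[N+:7]=[N-:6]` is the diazo compound, a chain running from C2 through N7 to N6, with the formal positive charge on N7 and the formal negative charge on N6. C2 bears a methyl group and one hydrogen. And the second partner? `CN(C)[C:3]#[C:1]C` is the alkyne, with its triple bond between C1 and C3. C3 carries a dimethylamino group, and C1 carries a methyl group. Which atom meets which? You join C2 to C1, the alkyne carbon with the methyl group, and N6 to C3, the alkyne carbon with the dimethylamino group. In the same step C2-N7 drops to a single bond and C1-C3 drops to a double bond. At the saddle point the reacting atoms form a ring of five atoms. What is new in the product, `C[C:1]1=[C:3](N(C)C)[N:6]=[N:7][C@@H:2]1C`? It is a neutral ring of five atoms, closed by the two new bonds, and C2 now bears its methyl group, its hydrogen, C1 and N7, with no formal charge left on N7 or N6. Geometries from B3LYP-D3(BJ)/def2-SVP; on them electronic energies in the gas phase, barriers from the complex of the two partners. This step's barrier reads 24.9 kcal/mol at M06-2X/def2-TZVP and 22.8 kcal/mol at ωB97M-V/def2-TZVP, a move by -2.1 kcal/mol. In its class 54 steps are computed alike, median move -1.5 kcal/mol; eight of ten are found in the span from -2.1 kcal/mol to -1.1 kcal/mol: this step lies at the lower edge of that span. Take the barrier at M06-2X/def2-TZVP of a next step computed alike and add the median of its class; the barrier at ωB97M-V/def2-TZVP should lie within 0.6 kcal/mol of that: of the steps counted, eight of ten or more bear that out. By themselves this step's two barriers differ by 2.1 kcal/mol; after the median is added the sum, 23.4 kcal/mol, stands 0.6 kcal/mol away, within the allowance. The 54 steps counted include this step.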